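Two bonds have to be made in `Fc1ccccc1[C:1]#[N+:9][O-:2].CC/[CH:8]=[CH:4]/C=O>>CC[C@H:8]1[C:1](c2ccccc2F)=[N:9][O:2][C@@H:4]1C=O`: C1-C8 and O2-C4. Both form in the same step. Nothing breaks outright as drawn: C1-N9, a triple bond on the left of the arrow, drops to a double bond, and C8-C4 drops to a single bond.

Which end of each partner meets which? The nitrile oxide offers C1 at one end and O2 at the other, with N9 between them. C1 carries a benzene ring with fluorine on the carbon next to the point of attachment. N9 bears a formal plus charge and O2 a formal minus charge. In the other partner, C8 carries the ethyl group and C4 the aldehyde group. As drawn, C1 meets C8 and O2 meets C4, so the aldehyde group ends up on the carbon next to the ring oxygen, and the ethyl group on the carbon next to C1.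

What ring comes out? Walking round the product gives C1, N9, O2, C4 and C8, a ring of five atoms with one oxygen and one nitrogen in it. C1 and N9 share the one double bond of that ring. The formal charges are gone, and C8 and C4 each keep one hydrogen. The aldehyde group stands outside the ring, and its carbon-oxygen double bond is drawn the same on both sides of the arrow.

What shape does the saddle point between these structures take? At the saddle point the reacting atoms C1, C8, C4, O2 and N9 form a ring of five atoms, and the aldehyde's carbonyl group is s-cis to the reacting C8-C4 double bond.

How high does that saddle point stand?

No structure was relaxed in a solvent: each number there rests on single points at the gas-phase geometries and is set against the gas phase; energies are electronic, at B3LYP-D3(BJ)/def2-SVP, the barrier counted from the complex of the two partners; 0.5 kcal/mol or less counts as about the same. The calculation finds a barrier of 16.0 kcal/mol in the gas phase for this step. Acetonitrile lowers the barrier by 1.2 kcal/mol in the conductor-like model and lowers it by 1.1 kcal/mol in SMD. Toluene lowers the barrier by 0.6 kcal/mol in the conductor-like model and leaves it unchanged to the tenth of a kcal/mol in SMD: the second counts as about the same as in the gas phase. Of the two solvents in the conductor-like model, acetonitrile gives the lower barrier, by 0.6 kcal/mol.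

By charge is meant the IAO charge. The labelled atoms are C1, N9 and O2 of the nitrile oxide and C8 and C4 of the carbon-carbon double bond; at them C1-C8 and O2-C4 form, C1-N9 drops to a double bond and C8-C4 drops to a single bond. At the transition state the labelled atoms bear 0.12 e less charge, signs aside, than at the reactant end of the path. In every 100 steps computed alike whose labelled atoms bear over 0.10 e less charge, signs aside, at the transition state, acetonitrile in the conductor-like model lowers the barrier in 31, raises it in 33 and leaves it about the same in 36: this step belongs to the 31 with the lower barrier; in SMD acetonitrile lowers this step's barrier.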